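The first reaction is `N#C[C@@H]1[NH:3][CH2:11]1>>N#C[C@@H]1[NH2+:3][CH-:11]1`, and the second reaction is `C[C:4]#[C:9][C@@H:2]1[NH:1][CH2:5]1>>C[C:4]1=[C:9]=[CH:2][NH:1][CH2:5]1`. Which of the two has the higher barrier, the shift of a hydrogen from carbon to nitrogen within a cyano aziridine or the enlargement of a propynyl aziridine to a ring with five members, and is the gap between them the same in electronic energy and in free energy?

The molecule that enters the first reaction, `N#C[C@@H]1[NH:3][CH2:11]1`, is an aziridine. Its ring has three members: one nitrogen and two carbons. The nitrogen is N3 and bears one hydrogen. One ring carbon is C11, a methylene group that bears H11 and a further hydrogen. The other ring carbon is a stereocentre; it bears one hydrogen and the cyano group, a carbon joined to a terminal nitrogen by a triple bond. Counted off the drawing, the molecule has four bonds to hydrogen: one at nitrogen, one at the stereocentre and two at the methylene carbon.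

Two bonds change here. C11-H11 breaks and N3-H11 forms. H11 goes from a ring carbon to the ring nitrogen next to it. The product is `N#C[C@@H]1[NH2+:3][CH-:11]1`. In it N3 bears two hydrogens and a formal positive charge, and C11 bears one hydrogen and a formal negative charge. The two charged atoms are direct neighbours in the ring. The ring itself is still there with its three members, the stereocentre keeps its hydrogen, and the cyano group is drawn at the end just as it was at the start.

The molecule that enters the second reaction, `C[C:4]#[C:9][C@@H:2]1[NH:1][CH2:5]1`, is an aziridine too. Again the ring has three members, one nitrogen and two carbons. N1 is the nitrogen and bears one hydrogen, C5 is the methylene carbon, and C2 is the stereocentre with one hydrogen. On C2 stands a propynyl group: C9 is joined to C2, C9 and C4 share a triple bond, and C4 bears a methyl group. Counted off the drawing, the molecule has seven bonds to hydrogen: three in the methyl group, two at C5, one at C2 and one at N1.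

One bond breaks and one forms. C2-C5 breaks, which opens the aziridine ring between its two carbons, and C4-C5 forms, which ties the methylene carbon to the methyl-bearing end of the alkyne. The product is `C[C:4]1=[C:9]=[CH:2][NH:1][CH2:5]1`. Its ring has five members. Going round, they are C4, C9, C2, N1 and C5. C9 now stands between two double bonds, one to C4 and one to C2, where the start had a triple bond and a single bond. N1 still bears its hydrogen and still joins C2 and C5, the methyl group remains on C4, and every hydrogen stays on the atom that bore it at the start. No formal charge is drawn anywhere.

The two starting molecules are alike in much. Each is an aziridine with a hydrogen on nitrogen, a methylene carbon and a stereocentre, and in each the stereocentre carries a group that begins with a triple bond. In the cyano compound the triple bond runs from carbon to nitrogen and takes no part; in the propynyl compound it runs from carbon to carbon, ends in a methyl group and is drawn into the new ring. The hydrogen shift keeps the skeleton and puts two formal charges on it. The ring enlargement rebuilds the skeleton and leaves it uncharged. Set side by side, in the first reaction a hydrogen is among the atoms whose bonds form or break, in the second reaction none is; both start from one molecule and end as one.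

All barriers here stand at ωB97M-V/def2-TZVP on geometries from B3LYP-D3(BJ)/def2-SVP in the gas phase; each barrier is counted from the minimum at the reactant end of the path. Temperature 298.15 K; zero-point and thermal terms from a frequency calculation at B3LYP-D3(BJ)/def2-SVP. From electronic energy to free energy, the first reaction's barrier in kcal/mol reads 69.4 (electronic energy), 65.7 (zero-point energy added), 65.8 (enthalpy), 65.7 (free energy, harmonic, 1 atm), 65.7 (free energy, low modes after Grimme, 1 M). From electronic energy to free energy, the second reaction's barrier in kcal/mol reads 73.8 (electronic energy), 72.2 (zero-point energy added), 71.6 (enthalpy), 73.9 (free energy, harmonic, 1 atm), 73.3 (free energy, low modes after Grimme, 1 M).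

A move of the standard state from 1 atm to 1 M changes neither free-energy barrier: one species goes in and one saddle point comes out in each reaction. The low modes' treatment after Grimme moves the first reaction's barrier by about 0.0 and the second's by about -0.7 kcal/mol in the last step, apart from the standard state.

For the hydrogen shift from carbon to nitrogen, -3.7 kcal/mol is the first reaction's zero-point step; the 624 reactions from one molecule, where a hydrogen goes from carbon to nitrogen, have a median of -3.9, with the first tenth at -4.9 and the last at -3.1 kcal/mol: it lies between the two tenths. The ring enlargement has its own company: among the 5,257 reactions from one molecule with no hydrogen among the atoms whose bonds form or break the zero-point step has a median of -1.9 and its first and last tenth at -3.3 and -0.8 kcal/mol: the second reaction's, -1.6 kcal/mol, lies between these two tenths.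

Hydrogen shift and ring enlargement now stand next to each other: zero-point energy shifts the first reaction's barrier by -3.7 and the second reaction's by -1.6 kcal/mol; 2.1 kcal/mol lies between the two steps, and the lower one is the first reaction's. Recall the bonds to hydrogen counted off the drawings: above 2,500 cm-1 the first reaction has four modes in the reactant and three at the saddle point, the second seven and seven; in both the first count equals the number of bonds to hydrogen atoms. C11-H11 is the bond to hydrogen that breaks, and of the two zero-point steps the modes above 2,500 cm-1 give -4.7 in the first reaction and 0.0 kcal/mol in the second, 4.7 kcal/mol apart, the lower in the first reaction; all other modes together give +1.0 in the first and -1.6 kcal/mol in the second. Beyond these two molecules, the zero-point step is the lower where a hydrogen is among the atoms whose bonds form or break, as in 79 of 100 pairs of this kind. In the first reaction the bond to hydrogen that is being broken has lost its stiff stretch at the saddle point: that motion has become the way over the barrier; half a quantum of a stretch near 3,000 cm-1, some 4 kcal/mol, is no longer there to be paid.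

Back to the opening question on the hydrogen shift and the ring enlargement: the second reaction's barrier is the higher in both: by 4.4 kcal/mol in electronic energy and by 7.6 kcal/mol in free energy (low modes after Grimme, 1 M), a gap wider by 3.2 kcal/mol.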